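The reaction `CC[CH2:8][C@@H:1](C=O)[O:5][C:4](SC)=[S:2]>>CC/[CH:8]=[CH:1]\C=O.CS[C:4](=[O:5])[SH:2]` starts from a single molecule in which the carbon C1 carries a hydrogen, a formyl group and the oxygen O5, while its neighbour C8 is a methylene carbon bearing an ethyl chain, the hydrogen H8 and a second hydrogen. The step drawn here, read from left to right, is a Chugaev elimination.

C1 is a stereocentre in the reactant, drawn with a defined configuration. O5 links C1 to C4, the central carbon of a dithiocarbonate group. C4 carries a methylsulfanyl group and is double-bonded to the thione sulfur S2. Six atoms react, in the chain S2, C4, O5, C1, C8, H8. The methylsulfanyl group, the ethyl chain and the formyl group stand outside this chain and keep their attachments to C4, C8 and C1.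

One bond forms and two break. H8 passes from C8 to S2: H8-C8 breaks and H8-S2 forms. C1-O5 breaks as well, and this separates the dithiocarbonate unit from the carbon chain. At the saddle point the six reacting atoms form a ring.

One molecule gives two. The first product is an unsaturated aldehyde, drawn with cis geometry at its new double bond: C8-C1 rises to a double bond, and C8 now bears the ethyl chain and a hydrogen, C1 the formyl group and a hydrogen. The stereocentre at C1 is gone. The second product is a dithiocarbonic acid: O5-C4 rises to a double bond, which makes O5 a carbonyl oxygen, C4-S2 drops to a single bond, and S2 now bears the former H8 as a thiol sulfur.

In this class one molecule passes through the saddle point; level, geometries and harmonic frequencies: B3LYP-D3(BJ)/def2-SVP; an ideal gas, 298.15 K, 1 atm; barriers count from the reactant at its lowest located minimum. The Gibbs free energy of activation is the electronic barrier plus the changes in zero-point energy and thermal enthalpy, plus the entropy term, which is minus the temperature times the change in entropy. This reaction's barrier: 38.4 kcal/mol in electronic energy, 34.4 kcal/mol in free energy; the correction is -4.0 kcal/mol. The entropy term alone comes to -0.4 kcal/mol: a single molecule keeps its translation and nearly all its rotation on the way to the saddle point. 109 reactions counted for the class: a median correction of -4.8 kcal/mol, four in five between -5.9 kcal/mol and -3.2 kcal/mol; here it lies inside that range. What to try on a further reaction of the class: take off 4.8 kcal/mol, allow a margin of 1.6 kcal/mol; at least four cases in five stayed inside that. For this reaction the median correction gives 33.6 kcal/mol, the computed barrier 34.4 kcal/mol: a gap of 0.8 kcal/mol, inside the margin.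

How often such an estimate holds was counted on some computed cases of the class; for further cases it may hold less often.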